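The bonds to be made and broken are read off `C[C:2](C(F)(F)F)=[CH2:6].N#Cc1cccc([C:3](=[O:10])[O:1][OH:7])c1>>C[C@:2]1(C(F)(F)F)[CH2:6][O:7]1.N#Cc1cccc([C:3]([OH:10])=[O:1])c1`: C6-O7, C2-O7 and H7-O10 form, while O7-H7 and O7-O1 break. The step drawn here, read from left to right, is an epoxidation of an alkene by a peracid (the Prilezhaev reaction). The left side holds two molecules. The alkene `[CH2:6]=[C:2](C)C(F)(F)F` has a methylene carbon, C6, with two hydrogens at the end of its double bond, and the other alkene carbon, C2, carries a methyl group and a trifluoromethyl group. The peracid `N#Cc1cccc([C:3](=[O:10])[O:1][OH:7])c1` is built on a benzene ring with a cyano group and, meta to it, the peracid group. In that group, the carbonyl carbon C3 holds O10 by a double bond and O1 by a single bond; O1 is linked to O7, and O7 carries H7. The right side also holds two molecules. The epoxide `C[C@:2]1(C(F)(F)F)[CH2:6][O:7]1` has a three-membered ring. O7 passes from O1 to the alkene carbons and bridges C2 and C6, and C6-C2 drops to a single bond. C2 is now bonded to four different groups and is drawn with one defined configuration. The carboxylic acid `N#Cc1cccc([C:3](=[O:1])[OH:10])c1` is what remains of the peracid. H7 passes from O7 to O10, which becomes the hydroxyl oxygen of the acid. O1-C3 rises to a double bond, and C3-O10 drops to a single bond. All energies are electronic energies in the gas phase; each reaction energy is taken between the separate, relaxed molecules of the two sides; both levels are run on one set of geometries, from B3LYP-D3(BJ)/def2-SVP. For this step the calculation gives a reaction energy of -49.6 kcal/mol at B3LYP-D3(BJ)/def2-SVP and of -51.2 kcal/mol at ωB97M-V/def2-TZVP, a shift of -1.6 kcal/mol. In this class, with 503 steps counted, the shift has its median at -2.0 kcal/mol; -2.8 kcal/mol to -1.4 kcal/mol holds eight of ten; this step, one of those counted, lies inside that span. With a further step of this class in hand, its reaction energy at B3LYP-D3(BJ)/def2-SVP less 2.0 kcal/mol stands for the one at ωB97M-V/def2-TZVP, allowing 0.8 kcal/mol, that span's farthest reach from its median; that margin is on the change of level alone. Worked on this step, -49.6 kcal/mol less 2.0 kcal/mol makes -51.6 kcal/mol; the value computed at ωB97M-V/def2-TZVP is -51.2 kcal/mol; the two values lie 0.4 kcal/mol apart, inside the margin.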